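In `c1csc([C:9]#[N+:7][O-:4])c1.C[C:1](Br)=[CH2:8]>>C[C@:1]1(Br)[C:9](c2cccs2)=[N:7][O:4][CH2:8]1` two bonds have to be made, C9-C1 and O4-C8. Neither partner loses an atom. C1-C8 drops to a single bond. C9-N7 stands triple on the left and double on the right. I read the atoms next. C9 is bonded to the thiophene ring and to N7. N7 bears O4, and the drawing puts a plus on N7 and a minus on O4. C1 carries the bromine and the methyl group. C8 is the methylene end of the alkene. The drawn product joins C9 to C1, the substituted carbon, and O4 to C8. Counting round the product gives C1, C9, N7, O4, C8, a ring of five atoms, and the formal charges are gone.

As drawn, from left to right, this step is a 1,3-dipolar cycloaddition of a nitrile oxide to an alkene.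

Now the questions I have to settle. How high is the barrier of this saddle point? From which starting point do I count it? And what happens to the number when the level changes on the same geometries?

What follows is electronic energy at ωB97M-V/def2-TZVP on geometries from B3LYP-D3(BJ)/def2-SVP in the gas phase, with each barrier counted from the separated molecules, wherever nothing else is named. I start there. For this step the calculation gives a 15.7 kcal/mol barrier in electronic energy above the separated molecules at ωB97M-V/def2-TZVP//B3LYP-D3(BJ)/def2-SVP in the gas phase.

That count begins with the two molecules apart. I keep the same saddle point and change the zero alone. Now the count shows a 21.3 kcal/mol barrier in electronic energy above the complex of the two partners at ωB97M-V/def2-TZVP//B3LYP-D3(BJ)/def2-SVP in the gas phase.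

How far apart do the two zeros lie? I check that at the level that made the geometries. Counted from the complex of the two partners the barrier in electronic energy at B3LYP-D3(BJ)/def2-SVP in the gas phase is 7.4 kcal/mol higher than counted from the separated molecules. The depth of the complex is no sharp number here: in a double-zeta basis close partners borrow each other's basis functions, and that lowers both the complex and the transition state by a few kcal/mol against the separated molecules.

Next the level. I leave every geometry where it is and swap the method that scores it. On the geometries optimised at B3LYP-D3(BJ)/def2-SVP, the saddle point's and those of the minima on both sides, the barrier in electronic energy above the separated molecules in the gas phase comes to 11.4 kcal/mol at B3LYP-D3(BJ)/def2-SVP, 9.4 kcal/mol at B3LYP-D3(BJ)/6-31G(d), 15.1 kcal/mol at M06-2X/6-31G(d), 14.2 kcal/mol at PBE0-D3(BJ)/def2-TZVP and 15.7 kcal/mol at ωB97M-V/def2-TZVP.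

I take the shifts one by one, each against the geometry's own level. From B3LYP-D3(BJ)/def2-SVP to B3LYP-D3(BJ)/6-31G(d)//B3LYP-D3(BJ)/def2-SVP the barrier, counted from the separated molecules, falls by 2.0 kcal/mol; both barriers are in electronic energy in the gas phase. Second in the row, from B3LYP-D3(BJ)/def2-SVP to M06-2X/6-31G(d)//B3LYP-D3(BJ)/def2-SVP the barrier, counted from the separated molecules, rises by 3.7 kcal/mol; both barriers are in electronic energy in the gas phase. Third, from B3LYP-D3(BJ)/def2-SVP to PBE0-D3(BJ)/def2-TZVP//B3LYP-D3(BJ)/def2-SVP the barrier, counted from the separated molecules, rises by 2.8 kcal/mol; both barriers are in electronic energy in the gas phase.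

That leaves the other end of the path. Where does the step lead? The step shows a -34.5 kcal/mol reaction energy in electronic energy between the minima at the two ends of the path at B3LYP-D3(BJ)/def2-SVP in the gas phase. It also shows a -42.6 kcal/mol reaction energy in electronic energy between the minima at the two ends of the path at ωB97M-V/def2-TZVP//B3LYP-D3(BJ)/def2-SVP in the gas phase.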